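`C[C:3]#[C:1][CH2:4][O:7][S@:8](=O)CC#N`

C3-S8 has to form and C4-O7 has to break in `C[C:3]#[C:1][CH2:4][O:7][S@:8](=O)CC#N>>C[C:3](=[C:1]=[CH2:4])[S:8](=O)(CC#N)=[O:7]`. As drawn, from left to right, this step is a [2,3] rearrangement of a propargyl sulfinate to an allenyl sulfone.

What else do the drawn structures demand? C3 carries the methyl group and starts in a triple bond to C1. C4 is the methylene between C1 and O7, and S8 holds O7, a second oxygen and the cyanomethyl group. On the product side C3-C1 is a double bond, C1-C4 rises to a double bond, and O7-S8 rises to a double bond. The new bond joins the two ends of the chain C3, C1, C4, O7, S8, so the reacting atoms form a ring of five atoms.

Does the path pass through an intermediate, or does one stage carry the whole change? The path has a single stage.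

How far apart are the reacting atoms at the top of that path? The optimised structure has lengths of 2.41 Å for C3-S8 and 2.03 Å for C4-O7 at the transition state. Those lengths stand against a C4-O7 distance of 1.44 Å at the reactant end of the path and a C3-S8 distance of 1.81 Å at the product end of the path.

Does the carbon-oxygen bond give way ahead of the new carbon-sulfur bond, does the new bond lead, or do the two keep pace? The charges are IAO charges and the bond orders are of Wiberg's kind, in the IAO basis, at B3LYP-D3(BJ)/def2-SVP. In bond order, the forming bond stands at a C3-S8 bond order of 0.25 at the transition state and the breaking one at a C4-O7 bond order of 0.37. C3-S8 has made 33% of its change in bond order, and C4-O7 has made 60% of its change in bond order. Along the path C3-S8 lags behind C4-O7. The degree to which the two bonds move as a pair comes out as a synchronicity of 0.71 at the transition state.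

Where between reactant and product does this structure lie? The two forming and breaking bonds have made 47% of their change in bond order on average at the transition state, and the transition state is central.

And the three bonds of the chain that stay in place, each changing its multiplicity? The same structure carries a C3-C1 bond order of 2.31 at the transition state, a C1-C4 bond order of 1.46 and an O7-S8 bond order of 1.03.

Where does the charge go as the carbon-oxygen bond opens? The calculation pairs O7 with a charge of -0.56 e at the reactant end of the path with O7 with a charge of -0.74 e at the transition state. For sulfur it pairs S8 with a charge of 1.26 e at the reactant end of the path with S8 with a charge of 1.47 e at the transition state. The carbon at the other end of the forming bond shows C3 with a charge of -0.01 e at the reactant end of the path beside C3 with a charge of -0.01 e at the transition state.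

How high is the climb to this point, and where does the step end? What follows is electronic energy at ωB97M-V/def2-TZVP on geometries from B3LYP-D3(BJ)/def2-SVP in the gas phase, with each barrier counted from the reactant at its lowest located minimum, wherever nothing else is named. For the climb the calculation has a barrier that comes to 34.2 kcal/mol above the reactant at its lowest located minimum, in electronic energy at ωB97M-V/def2-TZVP//B3LYP-D3(BJ)/def2-SVP in the gas phase. The computed step closes with a reaction energy that comes to -11.2 kcal/mol between the reactant and the product, each at its lowest located minimum, in electronic energy at ωB97M-V/def2-TZVP//B3LYP-D3(BJ)/def2-SVP in the gas phase.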